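Look at the groups that sit on and next to the reacting atoms in `[H]/N=[C:6](/C)[NH:8][CH:7]=[CH2:9]>>[H]/N=[C:6](/C)[CH2:9]/[CH:7]=[N:8]\[H]`. Its class: steps of two public data sets, computed anew, in which bonds between the same elements form, break and change their order in the same pattern.

Start with the reactant, and with C6. You can read it off as the carbon of an amidine: it bears a methyl group and a double bond to a nitrogen with one hydrogen, and its remaining bond goes to N8. What does N8 carry? It has one hydrogen and a vinyl group. That vinyl group is made up of C7 and C9: C7 bears one hydrogen and is joined to N8, while C9 is the methylene end of the carbon-carbon double bond. You see an open chain here, with no ring drawn anywhere.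

Which bonds change? There are four, and all of them lie among the same four atoms. C6-C9 forms and N8-C6 breaks. N8-C7 rises to a double bond, and C7-C9 drops to a single bond. Where is the ring in all this? It belongs to the saddle point alone, where the reacting atoms C6, N8, C7 and C9 form a ring of four atoms.

And what do you find in the product? It is again an open chain. C9 is now a methylene link between C6 and C7. N8, with its one hydrogen, ends the chain as the nitrogen of a new imine, and C7 in that imine bears its one hydrogen. C6 still bears its methyl group and its double bond to the other nitrogen.

The geometries come from B3LYP-D3(BJ)/def2-SVP; the barriers, electronic energies in the gas phase, count from the minimum at the reactant end of the path. From B3LYP/def2-SVP to B3LYP-D3(BJ)/def2-SVP this step's barrier goes from 86.7 kcal/mol to 85.0 kcal/mol: by -1.7 kcal/mol. The 196 steps of its class computed alike show -0.1 kcal/mol in the median for that change, eight of ten between -1.3 kcal/mol and +0.7 kcal/mol: this step lies under the lower end of that span. The class's median move, -0.1 kcal/mol, is small: what counts on a next step of this class computed alike is the allowance: the barrier at B3LYP/def2-SVP with the median added came within 1.2 kcal/mol of the barrier at B3LYP-D3(BJ)/def2-SVP in eight of ten or more of these steps. For this step the sum did not come within the allowance: 86.6 kcal/mol, 1.6 kcal/mol from its barrier at B3LYP-D3(BJ)/def2-SVP; taken as it is, the barrier at B3LYP/def2-SVP misses that at B3LYP-D3(BJ)/def2-SVP by 1.7 kcal/mol; this step is itself among the 196 steps counted.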